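Question: for the step `C=C[C:9]#[N+:8][O-:6].C/[N:5]=[CH:3]/CCC#N>>C=C[C:9]1=[N:8][O:6][C@H:3](CCC#N)[N:5]1C`, how high is the barrier at each level applied to one set of geometries, and how far does each value lie from the value at the level of those geometries?

Answer: two bonds have to be made, C9-N5 and O6-C3. No bond is drawn as broken outright. N5-C3 drops to a single bond, and C9-N8, drawn as a triple bond on the left, is a double bond on the right. In the first reactant, C9 carries the vinyl group and is joined to N8, which bears the positive formal charge; O6 sits on N8 and bears the negative one. In the second reactant, N5 bears the methyl group and C3 carries the chain that ends in the cyano group. C9 thus ends up bonded to N5 and O6 to C3, so the drawn product holds a five-membered ring of C9, N8, O6, C3 and N5. As drawn, from left to right, this step is a 1,3-dipolar cycloaddition of a nitrile oxide to an imine.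

The saddle point, where the reacting atoms form a ring of five atoms, and the minima on both sides were optimised at B3LYP-D3(BJ)/def2-SVP in the gas phase. Every other level is a single point on those geometries. Here the level is B3LYP-D3(BJ)/def2-SVP in the gas phase, energies are told in electronic energy and a barrier is measured from the separated molecules, save where something else is named.

How high is the saddle point at the level of the geometry? What do the three other levels give for this saddle point? And how far does each of them stand from the first value?

The calculation arrives at a barrier of 4.3 kcal/mol above the separated molecules, in electronic energy at B3LYP-D3(BJ)/def2-SVP in the gas phase. The first single point brings a barrier of 11.0 kcal/mol above the separated molecules, in electronic energy at B3LYP/6-31G(d)//B3LYP-D3(BJ)/def2-SVP in the gas phase. The next one brings a barrier of 8.6 kcal/mol above the separated molecules, in electronic energy at ωB97X-D/6-311+G(d,p)//B3LYP-D3(BJ)/def2-SVP in the gas phase. The third one brings a barrier of 10.7 kcal/mol above the separated molecules, in electronic energy at ωB97X-D/def2-TZVP//B3LYP-D3(BJ)/def2-SVP in the gas phase.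

Now the two ends of the step, taken in the same sequence of levels. The geometry's own level has a reaction energy of -38.9 kcal/mol between the separate, relaxed molecules of the two sides, in electronic energy at B3LYP-D3(BJ)/def2-SVP in the gas phase. The first single point brings a reaction energy of -34.5 kcal/mol between the separate, relaxed molecules of the two sides, in electronic energy at B3LYP/6-31G(d)//B3LYP-D3(BJ)/def2-SVP in the gas phase. The next one brings a reaction energy of -42.5 kcal/mol between the separate, relaxed molecules of the two sides, in electronic energy at ωB97X-D/6-311+G(d,p)//B3LYP-D3(BJ)/def2-SVP in the gas phase. The third one brings a reaction energy of -41.1 kcal/mol between the separate, relaxed molecules of the two sides, in electronic energy at ωB97X-D/def2-TZVP//B3LYP-D3(BJ)/def2-SVP in the gas phase.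

That leaves the shifts of the barrier, level by level. Set against B3LYP-D3(BJ)/def2-SVP, B3LYP/6-31G(d)//B3LYP-D3(BJ)/def2-SVP raises the barrier, counted from the separated molecules, by 6.7 kcal/mol; both barriers are in electronic energy in the gas phase. Next, set against B3LYP-D3(BJ)/def2-SVP, ωB97X-D/6-311+G(d,p)//B3LYP-D3(BJ)/def2-SVP raises the barrier, counted from the separated molecules, by 4.3 kcal/mol; both barriers are in electronic energy in the gas phase. Finally, set against B3LYP-D3(BJ)/def2-SVP, ωB97X-D/def2-TZVP//B3LYP-D3(BJ)/def2-SVP raises the barrier, counted from the separated molecules, by 6.4 kcal/mol; both barriers are in electronic energy in the gas phase.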